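How does this step run, and how high is its barrier: `C=[N:2][CH:5](C)[CH:9](O)[O:7]C>>C=[N:2][CH:9](O)[CH:5](C)[O:7]C`?

Let us start with what the drawing tells us. In the reactant, C5 carries the methyl group and the imine nitrogen N2, and N2 is double-bonded to a methylene carbon. The neighbouring carbon C9 carries the hydroxyl group and the methoxy oxygen O7. In the product, N2 sits on C9 and O7 sits on C5, while the methyl and hydroxyl groups stay on their carbons. So C9-N2 forms and C5-O7 forms, while C9-O7 breaks and C5-N2 breaks. At the transition state the reacting atoms form a ring of four atoms.

Here is what a forecaster expected from the structures alone. The forecaster reasoned that C9 would tolerate losing a bond best, since its hydroxyl oxygen should support C9 as C9-O7 stretched. C5, with only a methyl group, should be the poorer site. The forecaster expected C9-O7 to lengthen first, and that C5-N2 would give way only after N2 had begun to bridge. That sequence would make a path in two stages. The transition state should lie midway between reactant and product. The forecaster judged that the lone pairs on N2 and O7 would lower the barrier, and that the four-centre array would still cost energy.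

Now we follow the path from the reactant end. Unless something else is named, an energy here is an electronic energy at B3LYP-D3(BJ)/def2-SVP in the gas phase, and a barrier is counted from the minimum at the reactant end of the path. The bond orders are of Wiberg's kind, in the IAO basis and the charges are IAO charges. Keep your eye on C9, O7, C5 and N2: at 3% of the stretch of the path in which the bonds change the electronic energy at B3LYP-D3(BJ)/def2-SVP in the gas phase is 24.3 kcal/mol above the minimum at the reactant end of the path, with C9-N2 at 2.44 Å (bond order 0.01), C5-O7 at 2.34 Å (0.02), C9-O7 at 1.67 Å (0.78), C5-N2 at 1.56 Å (0.94).

Where does the transition state lie? The transition state lies at 51% of the stretch of the path in which the bonds change. Now look at those same atoms there: at 51% of the stretch of the path in which the bonds change the electronic energy at B3LYP-D3(BJ)/def2-SVP in the gas phase is 90.3 kcal/mol above the minimum at the reactant end of the path, with C9-N2 at 2.24 Å (bond order 0.21), C5-O7 at 1.96 Å (0.36), C9-O7 at 2.10 Å (0.24), C5-N2 at 2.15 Å (0.30). The point at 51% of that stretch is not the path's end: its energy stands 86.8 kcal/mol above the minimum at the product end of the path. Next comes a reaction energy of 3.5 kcal/mol in electronic energy between the minima at the two ends of the path at B3LYP-D3(BJ)/def2-SVP in the gas phase.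

How high is the climb to the transition state? The calculation gives a barrier in electronic energy above the minimum at the reactant end of the path at ωB97M-V/def2-TZVP//B3LYP-D3(BJ)/def2-SVP in the gas phase that comes to 96.9 kcal/mol. Beside it stands a barrier in electronic energy above the minimum at the reactant end of the path at B3LYP-D3(BJ)/def2-SVP in the gas phase that comes to 90.3 kcal/mol. The blind forecast of 42.0 kcal/mol for the barrier in electronic energy above the minimum at the reactant end of the path at B3LYP-D3(BJ)/def2-SVP in the gas phase was 48.3 kcal/mol too low.

As to the place of the saddle point, the blind forecast that the transition state would be central holds: the four forming and breaking bonds have made 51% of their change in bond order at the transition state, on average: by that measure (under 40% early, over 60% late) it is central; where it lies on the way, in per cent of the stretch, is another measure.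

Do the bonds change together or one after the other? Along the path C9-O7 changes before C9-N2, and along the path C5-N2 changes before C9-N2. So the guess that C5-N2 would give way only after N2 had begun to bridge does not hold. The blind forecast that the path would run in two stages does not hold: along the path the bonds change in one stage. For the two bonds that break, the forecast that C9-O7 would change before C5-N2 along the path has the numbers leaning in its favour: the bond orders put C9-O7 ahead, though not by enough on every measure for a firm call.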